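`Clc1ccc([N:2]=[N+:9]=[N-:1])cc1.C/[CH:8]=[CH:4]/[N+](=O)[O-]`

The ring to watch has five atoms: N2, N9 and N1 from the azide, C4 and C8 from the alkene. N2 is the azide nitrogen that carries the chlorophenyl ring, N9 is the middle nitrogen and N1 is the terminal one. C4 carries the nitro group and C8 the methyl group. The reaction as drawn is `Clc1ccc([N:2]=[N+:9]=[N-:1])cc1.C/[CH:8]=[CH:4]/[N+](=O)[O-]>>C[C@@H:8]1[N:1]=[N:9][N:2](c2ccc(Cl)cc2)[C@H:4]1[N+](=O)[O-]`. As drawn, from left to right, this step is a 1,3-dipolar cycloaddition of an azide to an alkene.

The drawn reactants are two open molecules, and the drawn product is one ring. Reading the drawing, N2 pairs with C4 and N1 pairs with C8. Two new bonds, N2-C4 and N1-C8, close a five-membered ring. In that ring, C4 stands between N2 and C8, and C8 stands between C4 and N1. C4-C8 drops to a single bond, and N2-N9 drops to a single bond too. In the drawn product N1 and N9 share a double bond, N2 holds on to the chlorophenyl ring, and the nitro group and the methyl group stand on neighbouring ring carbons. All three azide nitrogens stay in the ring, and no atom leaves. C8 keeps its methyl group and C4 keeps its nitro group from one side of the arrow to the other.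

The pairs to measure are N2 with C4 and N1 with C8. Throughout, the level is B3LYP-D3(BJ)/def2-SVP in the gas phase, the energies are given in electronic energy and a barrier is counted from the complex of the two partners, unless something else is named. For the bonds, bond orders are Wiberg bond orders in the IAO basis and charges are IAO charges.

How far apart do N2 and C4 stand, and N1 and C8, close to the start of the stretch in which these bonds change? The point at 4% of the stretch of the path in which the bonds change has an electronic energy at B3LYP-D3(BJ)/def2-SVP in the gas phase of 9.4 kcal/mol above the complex of the two partners, with 2.49 Å for N2-C4 (bond order 0.06), 2.51 Å for N1-C8 (0.07).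

Where does the transition state lie? The transition state lies at 46% of the stretch of the path in which the bonds change.

How far have N2-C4 and N1-C8 come at that transition state? The two forming bonds have made 38% of their change in bond order at the transition state, on average: by that measure (under 40% early, over 60% late) it is early; where it lies on the way, in per cent of the stretch, is another measure.

How high is that transition state? The calculation finds a 19.7 kcal/mol barrier above the complex of the two partners, in electronic energy at B3LYP-D3(BJ)/def2-SVP in the gas phase. Beside it stands a 24.4 kcal/mol barrier above the complex of the two partners, in electronic energy at ωB97M-V/def2-TZVP//B3LYP-D3(BJ)/def2-SVP in the gas phase.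

What do N2-C4 and N1-C8 look like on the other side of the barrier? The point at 74% of the stretch of the path in which the bonds change has an electronic energy at B3LYP-D3(BJ)/def2-SVP in the gas phase of 8.9 kcal/mol above the complex of the two partners, with 1.86 Å for N2-C4 (bond order 0.66), 1.68 Å for N1-C8 (0.80). The path goes on beyond the point at 74% of that stretch: the energy there is still 29.2 kcal/mol above the minimum at the product end of the path. The step comes to a -20.3 kcal/mol reaction energy between the minima at the two ends of the path, in electronic energy at B3LYP-D3(BJ)/def2-SVP in the gas phase.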